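Student: In `CCOC(=O)[C:1]#[N+:4][S-:3].COC(=O)[C:8]#[C:6]C(F)(F)F>>CCOC(=O)[c:1]1[n:4][s:3][c:6](C(F)(F)F)[c:8]1C(=O)OC`, which bonds have to be made, which are gone on the product side, and what sits at the atoms that react?

Tutor: Two bonds have to be made, C1-C8 and S3-C6. The step drawn here, read from left to right, is a 1,3-dipolar cycloaddition of a nitrile sulfide to an alkyne.

Nothing is gone outright: C1-N4 and C8-C6 are drawn as triple bonds on the left and as ring bonds on the right, each between the same pair of atoms. Take the left side one molecule at a time. In the nitrile sulfide, C1, N4 and S3 form a chain of three atoms. C1 is triple-bonded to N4, N4 carries the formal positive charge, and S3, at the end of the chain and bonded to N4 alone, carries the formal negative charge. Outside the chain, C1 holds an ethyl ester group through its carbonyl carbon. The partner is an alkyne with two different ends: C8 holds a methyl ester group and C6 a trifluoromethyl group.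

On the right stands one neutral molecule built on a five-membered ring, read in order as C1, N4, S3, C6 and C8. Both formal charges are absent from this drawing. S3, which ended the chain, has two ring neighbours here, N4 and C6. The new bond C1-C8 joins the two carbons that bear ester groups, placing the ethyl ester and the methyl ester on neighbouring ring carbons. The new bond S3-C6 places the sulfur next to the carbon with the trifluoromethyl group.

Each reaction energy is taken between the separate, relaxed molecules of the two sides; one set of geometries, optimised at B3LYP-D3(BJ)/def2-SVP, serves both levels; the energies are electronic, in the gas phase. The reaction energy of this step is -89.0 kcal/mol at B3LYP-D3(BJ)/def2-SVP, -84.7 kcal/mol at B3LYP-D3(BJ)/def2-TZVP; that is a shift of +4.3 kcal/mol. Within the class, over 396 counted steps, the same change of level shifts the reaction energy by +3.0 kcal/mol in the median, by +1.8 kcal/mol to +4.3 kcal/mol in eight of ten; this step is among those counted and lies at the upper end of that span. For a further step in this class, the reaction energy at B3LYP-D3(BJ)/def2-TZVP is estimated as the one at B3LYP-D3(BJ)/def2-SVP plus 3.0 kcal/mol; the margin is 1.3 kcal/mol (how far the span above reaches from its median); the margin tells how well the one level can stand in for the other in this class, not how accurate either is. Worked on this step, -89.0 kcal/mol plus 3.0 kcal/mol makes -86.0 kcal/mol; the calculation at B3LYP-D3(BJ)/def2-TZVP has -84.7 kcal/mol, a gap of 1.3 kcal/mol, inside the margin. For steps much like this one the more reliable ωB97M-V/def2-TZVP puts the reaction energy about 12 kcal/mol lower than B3LYP-D3(BJ)/def2-TZVP does, which would make it about -97 kcal/mol for this step.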